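What does an ethylthio group on the end of a diene change when that diene adds across the carbonyl group of an aldehyde?

Begin with what the drawings show. The hydrogen member is drawn as `[CH2:4]=[CH:5][CH:9]=[CH2:7].FC(F)[CH:3]=[O:1]>>FC(F)[C@@H:3]1[CH2:4][CH:5]=[CH:9][CH2:7][O:1]1`. The diene is `[CH2:4]=[CH:5][CH:9]=[CH2:7]` and the aldehyde is `[O:1]=[CH:3]C(F)F`. The carbonyl carbon C3 bears a difluoromethyl group, and C4 and C7, the two ends of the diene, bear only hydrogens. Two bonds form, C4-C3 and C7-O1. C3-O1 drops to a single bond, C4-C5 and C9-C7 each drop to a single bond, and C5-C9 rises to a double bond. The product is `FC(F)[C@@H]1CC=CCO1`, with a six-membered ring that holds one oxygen.

The ethylthio member is drawn as `CCS/[CH:7]=[CH:9]/[CH:5]=[CH2:4].FC(F)[CH:3]=[O:1]>>CCS[C@H:7]1[CH:9]=[CH:5][CH2:4][C@@H:3](C(F)F)[O:1]1`. Its diene, `[CH2:4]=[CH:5]/[CH:9]=[CH:7]/SCC`, differs in one group: an ethylthio group replaces a hydrogen on C7. The sulfur therefore sits directly on a reacting atom, the one that gains the bond to O1. The aldehyde stays the same.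

Here is what a forecaster expected from the structures alone. The forecaster reasoned that the lone pair on sulfur would donate into the diene and place a large coefficient on C4. It expected this donation to speed the attack of C4 on the electrophilic carbon C3. The forecaster judged that the drawn orientation would work with this electronic effect. The forecaster concluded that the ethylthio member would have the lower barrier and that electronic activation would clearly dominate. It also guessed how wide the gap between the two barriers would be.

Unless something else is named, an energy here is an electronic energy at ωB97M-V/def2-TZVP on geometries from B3LYP-D3(BJ)/def2-SVP in the gas phase and a barrier is counted from the separated molecules. In the calculation, the barrier in electronic energy above the separated molecules at ωB97M-V/def2-TZVP//B3LYP-D3(BJ)/def2-SVP in the gas phase of the ethylthio member lies 6.2 kcal/mol below that of the hydrogen member. The blind forecast that the ethylthio member would have the lower barrier holds: the barrier in electronic energy above the separated molecules at ωB97M-V/def2-TZVP//B3LYP-D3(BJ)/def2-SVP in the gas phase for the hydrogen member, 19.5 kcal/mol, is higher than that for the ethylthio member, 13.3 kcal/mol. For the width of the gap, the blind forecast of 5.0 kcal/mol for the gap by which the ethylthio member would lie below the other, both barriers taken in electronic energy above the separated molecules at ωB97M-V/def2-TZVP//B3LYP-D3(BJ)/def2-SVP in the gas phase, came out 1.2 kcal/mol too small, which counts as a hit. One further comparison of the two barriers: the barrier in electronic energy above the separated molecules at B3LYP-D3(BJ)/def2-SVP in the gas phase for the hydrogen member, 13.8 kcal/mol, is higher than that for the ethylthio member, 6.4 kcal/mol.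

Now look at the two transition states. By bond order is meant the Wiberg bond order in the IAO basis, by charge the IAO charge, at B3LYP-D3(BJ)/def2-SVP. The transition state is early in both members.

Start at the atom that carries the change. For C7, the charge on C7 at the transition state of the hydrogen member, -0.13 e, is more positive than that at the transition state of the ethylthio member, -0.16 e. C7 bonds to O1. The next atom to ask about is O1, and there the charge on O1 at the transition state of the ethylthio member, -0.53 e, is more negative than that at the transition state of the hydrogen member, -0.44 e.

Then come the two forming bonds themselves. In the diene with sulfur, C4-C3 is further along than C7-O1 at the transition state of the ethylthio member. How evenly do the forming bonds change in each member? The synchronicity at the transition state of the ethylthio member, 0.51, is smaller than that at the transition state of the hydrogen member, 0.82. Some quantities remain to compare, and the two members are about the same in the mean share of their change in bond order that the two forming bonds have made, the charge on C4 and the charge on C3, all at the transition state.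

Where does the step end? The reaction energy in electronic energy between the separate, relaxed molecules of the two sides at ωB97M-V/def2-TZVP//B3LYP-D3(BJ)/def2-SVP in the gas phase for the hydrogen member, -33.9 kcal/mol, and that for the ethylthio member, -33.8 kcal/mol, are about the same.

Does the charge on O1 go along with the barrier in this pair?

In this pair the lower barrier in electronic energy above the separated molecules at ωB97M-V/def2-TZVP//B3LYP-D3(BJ)/def2-SVP in the gas phase goes with the more negative charge on O1 at the transition state.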